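`CC[C@@:7]1(C)[C:6](=O)[CH:3]=[C:2]1C`

Let us start at the board with C7: it carries an ethyl group and a methyl group, and it is bonded to the carbonyl carbon C6 and to C2. C2 bears a methyl group and is double-bonded to C3, which holds a single hydrogen and is bonded to C6. The drawn ring has four carbons. We write the step out in full: `CC[C@@:7]1(C)[C:6](=O)[CH:3]=[C:2]1C>>CC/[C:7](C)=[C:2](\C)[CH:3]=[C:6]=O`.

The step drawn here, read from left to right, is an electrocyclic ring opening of a cyclobutenone to a vinylketene.

Reading across, C6-C7 breaks, C2-C7 rises to a double bond, C3-C2 drops to a single bond, and C6-C3 rises to a double bond. The forecaster reasoned that opening the small ring would pay back energy during the bond breaking. The forecaster expected the two alkyl groups on C7 to weaken C6-C7 and to stabilise the new alkene. The forecaster argued that a ketene should be a less favourable group than a ketone. The forecaster concluded that the barrier should stay under what a plain bond breaking would cost and that the product should lie above the reactant.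

How high is the saddle point? We fix the convention on the board: what follows is electronic energy at ωB97M-V/def2-TZVP on geometries from B3LYP-D3(BJ)/def2-SVP in the gas phase wherever nothing else is named, with each barrier counted from the reactant at its lowest located minimum. The calculation finds a 33.5 kcal/mol barrier in electronic energy above the reactant at its lowest located minimum at ωB97M-V/def2-TZVP//B3LYP-D3(BJ)/def2-SVP in the gas phase. For the climb, the blind forecast of 27.0 kcal/mol for the barrier in electronic energy above the reactant at its lowest located minimum at ωB97M-V/def2-TZVP//B3LYP-D3(BJ)/def2-SVP in the gas phase lies 6.5 kcal/mol under the calculated value. The product side comes with a 3.8 kcal/mol reaction energy in electronic energy between the separate, relaxed molecules of the two sides at ωB97M-V/def2-TZVP//B3LYP-D3(BJ)/def2-SVP in the gas phase. The blind forecast of 3.0 kcal/mol for the reaction energy in electronic energy between the separate, relaxed molecules of the two sides at ωB97M-V/def2-TZVP//B3LYP-D3(BJ)/def2-SVP in the gas phase lies 0.8 kcal/mol under the calculated value and counts as a hit.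

Now we hold the structures still and change what we count. With zero-point energy in place we have a 31.9 kcal/mol barrier in electronic energy with zero-point energy above the reactant at its lowest located minimum at ωB97M-V/def2-TZVP//B3LYP-D3(BJ)/def2-SVP in the gas phase. Enthalpy gives a 31.9 kcal/mol barrier in enthalpy above the reactant at its lowest located minimum at ωB97M-V/def2-TZVP//B3LYP-D3(BJ)/def2-SVP in the gas phase. The free energy of activation is the difference in free energy between the saddle point and the reactant, the quantity that goes into a rate. Treated harmonically, the saddle point gives a 31.5 kcal/mol barrier in free energy (harmonic, 1 atm) above the reactant at its lowest located minimum at ωB97M-V/def2-TZVP//B3LYP-D3(BJ)/def2-SVP in the gas phase. The other standard state gives a 31.5 kcal/mol barrier in free energy (harmonic, 1 M) above the reactant at its lowest located minimum at ωB97M-V/def2-TZVP//B3LYP-D3(BJ)/def2-SVP in the gas phase. Low modes after Grimme give a 31.8 kcal/mol barrier in free energy (low modes after Grimme, 1 atm) above the reactant at its lowest located minimum at ωB97M-V/def2-TZVP//B3LYP-D3(BJ)/def2-SVP in the gas phase. With that treatment and the other standard state we write down a 31.8 kcal/mol barrier in free energy (low modes after Grimme, 1 M) above the reactant at its lowest located minimum at ωB97M-V/def2-TZVP//B3LYP-D3(BJ)/def2-SVP in the gas phase.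

Next we keep the geometries and change the level: with the saddle point and the minima on both sides kept as optimised at B3LYP-D3(BJ)/def2-SVP, the barrier in electronic energy above the reactant at its lowest located minimum in the gas phase comes to 30.0 kcal/mol at B3LYP-D3(BJ)/def2-SVP, 33.0 kcal/mol at M06-2X/6-311+G(d,p), 34.8 kcal/mol at ωB97X-D/6-311+G(d,p) and 33.5 kcal/mol at ωB97M-V/def2-TZVP. In electronic energy in the gas phase, the change from B3LYP-D3(BJ)/def2-SVP to M06-2X/6-311+G(d,p)//B3LYP-D3(BJ)/def2-SVP raises the barrier, counted from the reactant at its lowest located minimum, by 2.9 kcal/mol, and in electronic energy in the gas phase, the change from B3LYP-D3(BJ)/def2-SVP to ωB97X-D/6-311+G(d,p)//B3LYP-D3(BJ)/def2-SVP raises the barrier, counted from the reactant at its lowest located minimum, by 4.7 kcal/mol.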